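In the reaction as drawn, `C/[N+:9]([CH2-:3])=[CH:2]/[C:1](C)=O.C=CC[CH:4]=[CH2:7]>>C=CC[C@@H:4]1[CH2:3][N:9](C)[C@@H:2]([C:1](C)=O)[CH2:7]1`, an acetyl group sits on C2 and a methyl group on N9 of the ylide, C2 also carries one hydrogen, and C3 is a methylene end with the formal negative charge.

The step drawn here, read from left to right, is a 1,3-dipolar cycloaddition of an azomethine ylide to an alkene.

The dipole is the chain C2, N9, C3: a double bond joins C2 to N9, N9 carries the formal positive charge, and C1, the carbonyl carbon of the acetyl group, is attached to C2. The alkene partner is a five-carbon chain with two terminal double bonds. The reacting one is C4-C7: C7 is a methylene end, and C4 carries an allyl group, which holds the other double bond. Two bonds form: C2-C7 joins the acetyl-bearing end of the dipole to the methylene end of the alkene, and C3-C4 joins the methylene end of the dipole to the allyl-bearing carbon. C4-C7 drops to a single bond. The saddle point of this step has the endo shape, with allyl as the reference group, and is s-cis at the carbonyl group on C2. New in the product is a five-membered ring of N9, C2, C7, C4 and C3 that carries no formal charge: C2 now bears the acetyl group and C4 the allyl group, both as drawn stereocentres, and N9 is a neutral amine nitrogen with three single bonds.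

In the steps of this class two molecules meet at the saddle point; either barrier is a height above the separated molecules; energies, harmonic frequencies and geometries are from B3LYP-D3(BJ)/def2-SVP, each gas ideal, 1 atm, 298.15 K. Zero-point energy, thermal enthalpy and entropy all change on the way up; the first two changes, and minus the temperature times the third, make the electronic barrier a free energy of activation. In free energy the barrier of this step reads 16.6 kcal/mol, in electronic energy 2.9 kcal/mol: they differ by the correction, +13.7 kcal/mol. By itself the entropy term is +12.8 kcal/mol: two molecules that moved freely are one unit at the saddle point, and that motion is now vibration. With 170 of the class's steps counted the median correction is +14.3 kcal/mol; four in five range from +13.3 kcal/mol to +15.2 kcal/mol; the step told here lies inside that range. The class's lesson for a further step: electronic barrier plus 14.3 kcal/mol for the barrier in free energy; a margin of 1.0 kcal/mol covered at least four in five counted steps. Here: 2.9 kcal/mol plus 14.3 kcal/mol makes 17.2 kcal/mol, against 16.6 kcal/mol computed: 0.6 kcal/mol apart, inside the margin.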